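How far along its path does the saddle point of `C[CH:8]=[N+:7]=[N-:1].C/[CH:2]=[N:4]/C>>C[C@@H:8]1[N:7]=[N:1][N:4](C)[C@H:2]1C` lie, and where does that stand among steps of its own kind?

Let us begin with the bonds. Two bonds have to be made, C8-C2 and N1-N4, and no atom or group leaves either molecule. As drawn, from left to right, this step is a 1,3-dipolar cycloaddition of a diazo compound to an imine.

Take the partners one at a time. The diazo compound `C[CH:8]=[N+:7]=[N-:1]` has its reacting chain running C8, N7, N1. C8 is joined to N7 by a double bond, and N7 is joined to N1 by a double bond. N7 carries a formal positive charge and N1 a formal negative charge. C8 bears a methyl group and one hydrogen, and these are its only substituents. N7 and N1 bear no substituent at all.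

The imine `C/[CH:2]=[N:4]/C` has one double bond, C2-N4, and it carries no formal charge. C2 bears a methyl group and one hydrogen. N4 bears a methyl group. The double bond is drawn with a defined geometry.

Now trace the atoms into the product. The two ends of the chain are the atoms that take new bonds: C8 bonds to C2, and N1 bonds to N4. So the carbon end of the diazo compound goes to the carbon of the imine, and the terminal nitrogen goes to the imine nitrogen. N7, in the middle of the chain, takes no new bond.

C8-N7 drops to a single bond. C2-N4 drops to a single bond. N7 and N1 are drawn with a double bond between them on both sides of the arrow, and the two formal charges are gone from the product.

The product `C[C@@H:8]1[N:7]=[N:1][N:4](C)[C@H:2]1C` is a neutral five-membered ring of three nitrogens and two carbons. Going round it, one meets C8, N7, N1, N4 and C2, and then C8 again. C8 now has four single bonds, to its methyl group, its hydrogen, N7 and C2. C2 likewise has four single bonds, to its methyl group, its hydrogen, N4 and C8. Each of these two carbons is a stereocentre, drawn with a defined configuration. N4 keeps its methyl group and has single bonds to N1 and C2. The three methyl groups of the two partners all stay in place, on the neighbouring ring atoms C8, C2 and N4.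

A bond's progress is the share made of its change in Wiberg bond order from end to end of the path; the energies, electronic, in the gas phase, at B3LYP-D3(BJ)/def2-SVP, count from the complex of the two partners. 19.5 kcal/mol is the barrier, -24.7 kcal/mol the reaction energy. The saddle point in numbers: C8-C2 2.09 Å (bond order 0.44) and N1-N4 2.21 Å (bond order 0.31). There the two forming bonds have come 36% of their way on the mean; in its class, 66 steps computed alike, the median is 37% and eight of ten lie between 33% and 41%: this step lies inside that span. These steps split at their median reaction energy, -14.9 kcal/mol: the more downhill half has its saddle points at a median of 35%, the other half at 40%: in this class the bonds have come less far at the saddle points of the more downhill steps; this step is of the more downhill half. Beside two other classes computed alike, from the most downhill on, each with its median reaction energy and the median of how far the bonds have come at its saddle points: an allylboration of an aldehyde, 88 steps: -35.9 kcal/mol, 38%; this step's class, 66 steps: -14.9 kcal/mol, 37%; a [2+2] cycloreversion of a beta-lactam to an alkene and an isocyanate, 36 steps: +13.8 kcal/mol, 66%. Of every 100 steps of this step's class 62 have the bond in C8-C2's place further along at the saddle point, 0 the one in N1-N4's place, and in 38 the two are level or no call can be made; for this step no call can be made. Eight of ten or more of the steps of this step's class keep within 4 points of its median; allow for as much on a next step of the class; less far the more downhill that next step is.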